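The bonds that have to be made and broken, named by their atom labels, are read from the reaction as drawn: `C1C[N+:1]([O-:5])=[CH:9]C1.c1ccc([C:8](c2ccccc2)=[S:2])cc1>>c1ccc([C:8]2(c3ccccc3)[O:5][N:1]3CCC[C@@H:9]3[S:2]2)cc1`. The step drawn here, read from left to right, is a 1,3-dipolar cycloaddition of a nitrone to a thiocarbonyl group. The other way round in which these two partners could join is not computed here, so this calculation says nothing on which way round is preferred. On the left stands the cyclic nitrone, a ring of five atoms made up of N1, C9 and three methylene groups, with a double bond between N1 and C9 and with O5 attached to N1. As drawn, N1 carries a formal positive charge and O5 a formal negative charge. The partner is a thiocarbonyl compound in which C8 bears two phenyl groups and a double bond to S2. On the right stands one product, which holds every atom of both partners and carries no formal charges. Two new bonds join the partners: C9-S2 forms at the carbon end of the nitrone, and O5-C8 forms at its oxygen end. No drawn bond is lost outright. C9-N1 drops to a single bond, and S2-C8 drops to a single bond. The new ring has five atoms: the nitrone brings O5, N1 and C9 to it, and the thiocarbonyl partner brings C8 and S2. This ring shares N1 and C9 with the ring of the nitrone, so the product is a fused bicycle. C9 ends up bonded to S2, N1, one hydrogen and a ring methylene group, and it is drawn with one defined configuration. Only the level of the energy changes: the geometries are those of B3LYP-D3(BJ)/def2-SVP; all energies are electronic energies in the gas phase; reaction energies are differences between the separate, relaxed molecules of the two sides. This step's reaction energy reads -19.5 kcal/mol at B3LYP-D3(BJ)/def2-SVP and -12.9 kcal/mol at B3LYP-D3(BJ)/def2-TZVP; that is a shift of +6.6 kcal/mol. Among the 40 steps counted for this class, the shift has a median of +5.3 kcal/mol, eight of ten from +4.3 kcal/mol to +7.0 kcal/mol; not among those counted, this step lies inside that span. As to a further step of the class, add 5.3 kcal/mol to its reaction energy at B3LYP-D3(BJ)/def2-SVP to estimate the one at B3LYP-D3(BJ)/def2-TZVP, give or take 1.7 kcal/mol, as far as that span reaches from the median; the margin is on the shift between the two levels alone, not on how accurate either level is. For this step the rule yields -19.5 kcal/mol plus 5.3 kcal/mol, that is -14.2 kcal/mol, where B3LYP-D3(BJ)/def2-TZVP gives -12.9 kcal/mol; 1.3 kcal/mol apart, inside the margin. This step's reaction energy is better taken from ωB97M-V/def2-TZVP, which on the same geometries gives -25.3 kcal/mol.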